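`F[C:6]([CH:3]=[CH2:1])=[CH2:5].C/[CH:2]=[CH:7]/[N+](=O)[O-]>>C[C@@H:2]1[CH2:5][C:6](F)=[CH:3][CH2:1][C@H:7]1[N+](=O)[O-]`

`F[C:6]([CH:3]=[CH2:1])=[CH2:5].CS(=O)(=O)/[CH:7]=[CH:2]/C>>CS(=O)(=O)[C@H:7]1[CH2:1][CH:3]=[C:6](F)[CH2:5][C@@H:2]1C`

The two reactions shown share their class: either one, taken from left to right as drawn, is a Diels-Alder reaction.

One group separates the two drawings: the nitro member carries a nitro group on C7, and the methylsulfonyl member carries a methylsulfonyl group there, bonded through its sulfur atom. On the left-hand side of each reaction stand two separate molecules. One of them, common to both members, is a chain of four carbons in the sequence C1, C3, C6, C5, with double bonds C1-C3 and C6-C5 and a fluorine atom on C6. The other has the double bond C7-C2, with a methyl group on C2 and the varied group on C7. On the right-hand side of each reaction stands one molecule, a six-membered carbon ring with the ring atoms C1, C3, C6, C5, C2 and C7. This ring has two new bonds, C1-C7 and C5-C2. C1-C3, C6-C5 and C7-C2 each drop to a single bond, and C3-C6 rises to a double bond. The varied group sits on C7 on both sides of each reaction, directly on an atom whose bonds change: C7 is an end of the new bond C1-C7 and of C7-C2.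

Gas phase and electronic energy are common to the four reaction energies; both reaction energies are defined alike: the difference between the separate, relaxed molecules of the two sides, with the left-hand side subtracted; the same structures, those optimised at B3LYP-D3(BJ)/def2-SVP, are used at both levels; lower means further towards the negative; at 1.0 kcal/mol or less apart, two reaction energies are too close to call. The nitro member's reaction energy at M06-2X/def2-TZVP amounts to -47.1 kcal/mol, the methylsulfonyl member's to -44.7 kcal/mol; the two differ by 2.4 kcal/mol, with the nitro member the lower. Taken at ωB97M-V/def2-TZVP, the reaction energy is -48.9 kcal/mol in the nitro member's case and -46.4 kcal/mol in the methylsulfonyl member's, so that the nitro member lies 2.5 kcal/mol lower. Subtracting the nitro member's reaction energy from the methylsulfonyl member's gives the energy of a formal exchange: the methylsulfonyl member's reaction forwards, the nitro member's backwards. From M06-2X/def2-TZVP to ωB97M-V/def2-TZVP, -1.8 kcal/mol is the shift of the nitro member's reaction energy and -1.7 kcal/mol that of the methylsulfonyl member's: the difference goes from +2.4 kcal/mol to +2.5 kcal/mol, a change of 0.1 kcal/mol. The count for this class covers 3,579 pairs built from 3,823 reactions: a reaction energy shifts by 2.6 kcal/mol in the median, a difference by 0.2 kcal/mol (sizes only); eight in ten differences change by 0.4 kcal/mol at most; of 2,149 pairs with a lower member at M06-2X/def2-TZVP, that member is still the lower at ωB97M-V/def2-TZVP in 2,058, the other one in none, and the call is too close in 91; that count includes this pair. Looking ahead to the next pair of this class, estimate the difference at ωB97M-V/def2-TZVP by the one at M06-2X/def2-TZVP; eight times out of ten the two lie within 0.4 kcal/mol; of the 2,149 ranked pairs the ranking survives in 2,058; single reaction energies are shifted at least twice as much, 2.6 kcal/mol against 0.2 kcal/mol in the median; what is measured is the change of level, not the error of either level. In this pair the difference changes by 0.1 kcal/mol, within the rule's 0.4 kcal/mol; the ranking is the same both times: the nitro member lies lower at M06-2X/def2-TZVP and at ωB97M-V/def2-TZVP.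

How often such an estimate holds was counted on some computed cases of the class; for further cases it may hold less often.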